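Look first at what is drawn: `N(/[H])=C1\NC(=S)NC(=O)[C@@]1(C[CH:9]=[CH2:1])Cc1cc(c(c(c1)OC)OC)OC.C1CCCC(C1)[C:4]#[N+:3][O-:5]>>c1c(OC)c(c(cc1C[C@]1(C[C@H:9]2[O:5][N:3]=[C:4](C3CCCCC3)[CH2:1]2)C(NC(N/C1=N/[H])=S)=O)OC)OC`. On the left you have the substrate, a six-membered ring with two ring nitrogens, a thiocarbonyl group, a carbonyl group and an exocyclic imine. One quaternary ring carbon bears a benzyl group with three methoxy groups, and it also bears a short arm that ends in the C1-C9 double bond, with C1 as the methylene end. Its partner, the cyclohexyl nitrile oxide, has the cyclohexyl group on C4, a formal positive charge on N3 and a formal negative charge on O5. What must change? C1-C4 forms and C9-O5 forms. The product carries a new five-membered ring with an oxygen and a nitrogen side by side.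

This is a cycloaddition of a nitrile oxide to a terminal alkene.

What can you reason from the drawing? The forecaster was shown the structures, the changing bonds, the method and the questions, and no number. The forecaster reasoned that the alkene would be essentially unactivated. It argued that the methylene group next to the ring would leave only a weak inductive effect on the double bond. The forecaster thought that the linear dipole would have to bend, but that a strongly exothermic step would keep the intrinsic cost in check.

What would the partners do before they react? The forecaster pictured the nitrile oxide oxygen bound to the acidic ring hydrogens or the imine hydrogen in the gas phase. It reasoned that part of that binding must be given up to reach the alkene, and that this would raise the barrier.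

And the two forming bonds? The forecaster reasoned that C1 would be accessible and that the largest orbital overlap would lie between C1 and C4, so C1-C4 should be the shorter of the two. The forecaster expected C9-O5 to be longer, partly because of the substituent on C9.

Now to the numbers.

The neural network potential OrbMol v2 produced both geometries and energies. The potential approximates ωB97M-V with def2-TZVPD. A small network trained on related steps at the potential's target DFT level corrected geometries and energies alike.

The zero is the partners' complex, in gas-phase electronic energy.

How high is the climb? The calculation arrives at a barrier that comes to 17.7 kcal/mol. The blind forecast of 16.0 kcal/mol for the barrier was 1.7 kcal/mol too low. The start is one located arrangement of the partners, in one conformer, which need not be the lowest.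

How much energy separates the two sides? The calculation puts the step at a reaction energy of -40.4 kcal/mol, from start to end of the path. The new ring has a C1-C4 separation of 1.51 Å in the path's last minimum and C9-O5 measuring 1.45 Å at the path's end.

Now turn to the saddle point. For what comes next, GFN2-xTB provided charges and Wiberg bond orders. Which way does charge move between the partners? The substrate has given up electron density at the saddle point, and the cyclohexyl nitrile oxide has taken up electron density at the transition state.

Begin with the bonds inside the two partners: you find C1-C9 with a bond order of 1.68 at the saddle, C4-N3 with a bond order of 2.12 and N3-O5 with a bond order of 1.34. Between the partners stand C1-C4 with a bond order of 0.27 and C9-O5 with a bond order of 0.20.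

How long are those two contacts? You find C1-C4 at 2.16 Å in the transition structure. The forecast of 2.23 Å for C1-C4 ended up 0.07 Å too long. The carbon-oxygen contact gives C9-O5 of length 2.27 Å at the saddle point. The forecast of 2.42 Å for C9-O5 was 0.15 Å too long.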